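Question: how well does the median barrier of a reaction class stand in for the barrier of one reaction, here the shift of an isopropenyl carbon from oxygen to nitrogen?

How far can a class's median stand in for one of its members? The answer begins with the case itself, read off the drawings, and turns to the class only afterwards.

The reactant is `C=[C:2](C)[O:6][NH:3]CC`. In it the carbon C2 carries a terminal methylene group through a double bond, a methyl group, and the oxygen O6. O6 is bonded in turn to the nitrogen N3, which holds one hydrogen and an ethyl group. The product is `C=[C:2](C)[N@@H+:3](CC)[O-:6]`. There C2 is attached to N3, the nitrogen has four substituents and a formal positive charge, and O6 is bonded to nitrogen alone and has a formal negative charge. Two bonds change. N3-C2 forms. C2-O6 breaks. The bond between N3 and O6 is drawn on both sides, so C2 moves from one end of that bond to the other. The reacting atoms C2, N3 and O6 form a ring of three atoms at the transition state. The double bond to the methylene group and the ethyl chain are drawn the same in reactant and product.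

How high is the saddle point of such a shift? A convention comes before the energies: what follows is electronic energy at ωB97M-V/def2-TZVP on geometries from B3LYP-D3(BJ)/def2-SVP in the gas phase wherever nothing else is named, with each barrier counted from the minimum at the reactant end of the path. For this reaction the calculation finds a barrier of 52.6 kcal/mol in electronic energy above the minimum at the reactant end of the path at ωB97M-V/def2-TZVP//B3LYP-D3(BJ)/def2-SVP in the gas phase. Where does the charged product lie against the neutral reactant? The two ends of the path are separated by a reaction energy of 17.5 kcal/mol in electronic energy between the minima at the two ends of the path at ωB97M-V/def2-TZVP//B3LYP-D3(BJ)/def2-SVP in the gas phase.

Now the class. What makes it one class, and over which reactions are its numbers counted?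

The members of the class share this much: N3-C2 forms, and C2-O6 breaks, from one reactant molecule, in the RGD1 data set, computed anew at B3LYP-D3(BJ)/def2-SVP. Nothing else is shared by rule. The numbers of the class are counted over the 32 reactions of this class from the RGD1 data set that we have computed anew, each with a path of our own that joins its two ends.

The anchor is a median barrier of the class of 52.5 kcal/mol in electronic energy above the minimum at the reactant end of the path. Around it the spread runs from a 10th-percentile barrier of the class of 42.2 kcal/mol to a 90th-percentile barrier of the class of 74.7 kcal/mol. What does the card say for this reaction when the reaction itself is set aside? In that test, the class card's estimate of 52.5 kcal/mol for the barrier in electronic energy above the minimum at the reactant end of the path at ωB97M-V/def2-TZVP//B3LYP-D3(BJ)/def2-SVP in the gas phase, made without this reaction, came out 0.1 kcal/mol too low. How good is this kind of estimate over the whole count? The same procedure leaves a mean absolute error of 7.2 kcal/mol for the card's own estimate of the barrier in electronic energy (the median of the other members), each member left out in turn.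

The lengths remain. Across the class, the forming bond spans a 10th-percentile N3-C2 length of 1.55 Å at the transition states of the class to a 90th-percentile N3-C2 length of 1.98 Å, and the breaking bond reaches a 90th-percentile C2-O6 length of 2.04 Å. For the forming bond, the class card's estimate of 1.71 Å for N3-C2 at the transition state, made without this reaction, came out 0.12 Å too long. For the breaking bond, the class card's estimate of 1.80 Å for C2-O6 at the transition state, made without this reaction, came out 0.15 Å too long. The optimised saddle point of this reaction has 1.59 Å for N3-C2 and 1.65 Å for C2-O6 at the transition state. How far has either bond come at that point? On the measure used, the bond orders are of Wiberg's kind, in the IAO basis, at B3LYP-D3(BJ)/def2-SVP. By that measure, at the transition state, N3-C2 is further along than C2-O6. As for its place on the path, this is a late transition state.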